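On the left of `C/[N:6]=[CH:4]/[C:3](Cl)=[CH:5]\[O:8][SiH:1](C)C>>C[N:6](/[CH:4]=[C:3](/Cl)[CH:5]=[O:8])[SiH:1](C)C`, a methyl group sits on N6, and O8 carries Si1, which bears one hydrogen and two methyl groups. As drawn, from left to right, this step is a 1,5-shift of a silyl group from oxygen to nitrogen.

What is the molecule on the left? It is an imine: N6 is double-bonded to C4, and C4 carries one hydrogen. C4 is joined to C3, which bears a chlorine atom and forms one end of a carbon-carbon double bond. The other end of that double bond is C5, which carries one hydrogen and O8. The chain of N6, C4, C3, C5 and O8 therefore has a silyl ether at its oxygen end.

What is the molecule on the right? It has an aldehyde group at C5, with O8 as its oxygen, which carries no substituent. N6 has three substituents: the methyl group, the silyl group and C4.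

Which bonds are new on the product side, and which are gone? N6-Si1 forms and O8-Si1 breaks.

Which bonds of the chain change between single and double? C4-C3 rises to a double bond and C5-O8 rises to a double bond. N6-C4 drops to a single bond and C3-C5 drops to a single bond.

All energies are electronic energies in the gas phase; reaction energies are differences between the reactant and the product, each at its lowest located minimum; the two levels differ in how the energy is computed, not in the structures: the geometries are those of B3LYP-D3(BJ)/def2-SVP. From M06-2X/def2-TZVP to ωB97M-V/def2-TZVP this step's reaction energy goes from 1.6 kcal/mol to 0.8 kcal/mol: the reaction energy shifts by -0.8 kcal/mol. In this class, with 66 steps counted, the same change of level shifts the reaction energy by -1.4 kcal/mol in the median, by -2.1 kcal/mol to -0.7 kcal/mol in eight of ten; among those counted, this step lies inside that span. For a further step in this class, take 1.4 kcal/mol off the value at M06-2X/def2-TZVP, and the result estimates that step's reaction energy at ωB97M-V/def2-TZVP; 0.7 kcal/mol is the margin (how far that span reaches from its median); that margin is on the change of level alone. Applied to this step, the rule turns 1.6 kcal/mol into 0.2 kcal/mol (less 1.4 kcal/mol); the value computed at ωB97M-V/def2-TZVP is 0.8 kcal/mol; the difference, 0.6 kcal/mol, is inside the margin.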